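`C[C:5](=[CH2:6])[NH:4][CH:7](O)[NH:8]C`

Let us start with the bonds. N8-C6 forms, and C7-N8 breaks. We write the whole step as `C[C:5](=[CH2:6])[NH:4][CH:7](O)[NH:8]C>>C/[C:5]([CH2:6][NH:8]C)=[NH+:4]/[CH-:7]O` and look at who sits where.

In the reactant `C[C:5](=[CH2:6])[NH:4][CH:7](O)[NH:8]C`, C7 carries a hydroxyl group and two nitrogens, N4 and N8. N8 bears a methyl group. N4 links C7 to C5, and C5 holds a methyl group and the terminal methylene C6. So the methylamino nitrogen leaves C7 and lands on C6, at the other end of the chain that runs through N4 and C5. In the product `C/[C:5]([CH2:6][NH:8]C)=[NH+:4]/[CH-:7]O`, C5-C6 drops to a single bond. N4 is drawn with a positive formal charge and a double bond to C5, while C7 is drawn with a negative formal charge and still carries its hydroxyl group. At the saddle point the reacting atoms N8, C7, N4, C5 and C6 form a ring of five atoms.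

What does it cost to move N8 across that ring? And how does the answer move when we change the level while keeping the same set of structures? The saddle point and the minima on both sides are optimised at B3LYP-D3(BJ)/def2-SVP; every other level is a single point on those structures.

We fix our convention: unless something else is named, an energy here is an electronic energy at B3LYP-D3(BJ)/def2-SVP in the gas phase, and a barrier is counted from the minimum at the reactant end of the path. For the climb the calculation gives a barrier of 77.0 kcal/mol in electronic energy above the minimum at the reactant end of the path at B3LYP-D3(BJ)/def2-SVP in the gas phase. For the two ends of the path it gives a reaction energy of 41.3 kcal/mol in electronic energy between the minima at the two ends of the path at B3LYP-D3(BJ)/def2-SVP in the gas phase.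

Now we turn to the closest relative on the board. The calculation gives a barrier of 78.4 kcal/mol in electronic energy above the minimum at the reactant end of the path at B3LYP/def2-SVP//B3LYP-D3(BJ)/def2-SVP in the gas phase, and going from B3LYP-D3(BJ)/def2-SVP to B3LYP/def2-SVP//B3LYP-D3(BJ)/def2-SVP, in electronic energy in the gas phase, raises the barrier, counted from the minimum at the reactant end of the path, by 1.4 kcal/mol. Between the end points we find a reaction energy of 40.5 kcal/mol in electronic energy between the minima at the two ends of the path at B3LYP/def2-SVP//B3LYP-D3(BJ)/def2-SVP in the gas phase.

Next functional, next basis set. We obtain a barrier of 78.6 kcal/mol in electronic energy above the minimum at the reactant end of the path at M06-2X/def2-TZVP//B3LYP-D3(BJ)/def2-SVP in the gas phase, and going from B3LYP-D3(BJ)/def2-SVP to M06-2X/def2-TZVP//B3LYP-D3(BJ)/def2-SVP, in electronic energy in the gas phase, raises the barrier, counted from the minimum at the reactant end of the path, by 1.6 kcal/mol. The end points come with a reaction energy of 48.4 kcal/mol in electronic energy between the minima at the two ends of the path at M06-2X/def2-TZVP//B3LYP-D3(BJ)/def2-SVP in the gas phase.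

One functional remains on the board, in that same basis set. The calculation gives a barrier of 77.8 kcal/mol in electronic energy above the minimum at the reactant end of the path at ωB97M-V/def2-TZVP//B3LYP-D3(BJ)/def2-SVP in the gas phase, along with a reaction energy of 49.9 kcal/mol in electronic energy between the minima at the two ends of the path at ωB97M-V/def2-TZVP//B3LYP-D3(BJ)/def2-SVP in the gas phase. Against the geometry's own level, going from B3LYP-D3(BJ)/def2-SVP to ωB97M-V/def2-TZVP//B3LYP-D3(BJ)/def2-SVP, in electronic energy in the gas phase, moves the barrier, counted from the minimum at the reactant end of the path, by 0.8 kcal/mol, which counts as about the same.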